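Question: for the reaction `C[N:1]=[CH2:7].[H]/N=[CH:9]\[NH2:5]>>[H]/N=[CH:9]\[N:1](C)[CH2:7][NH2:5]`, follow the changing bonds along the computed path, locate the transition state, and give the height of the barrier.

Start with the groups around the reacting atoms. In `C[N:1]=[CH2:7]` the nitrogen N1 carries a methyl group and is doubly bonded to C7, a methylene carbon with nothing but hydrogen on it. In `[H]/N=[CH:9]\[NH2:5]` the carbon C9 bears one hydrogen, holds a double bond to an imine nitrogen that has its own hydrogen, and is singly bonded to N5, an amino group. In the product `[H]/N=[CH:9]\[N:1](C)[CH2:7][NH2:5]` the amino nitrogen N5 sits on C7, and C9 sits on N1, while the imine end of the second partner is drawn unchanged.

From this the list of bond changes can be read directly. C7-N5 forms. N1-C9 forms. N5-C9 breaks. C7-N1 drops to a single bond. The atoms N1, C7, N5 and C9 are joined in a closed loop by these four bonds, and the reacting atoms form a ring of four atoms at the transition state. In effect the imine unit of the one partner is inserted between C9 and its amino group.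

Three questions are open. Where do the atoms stand at the two ends of the stretch in which the bonds change? Does the amino group reach C7 while it is still held by C9, or does it leave C9 at the same point of the path? And where on this stretch does the transition state lie, and how high?

Two conventions are needed for what comes: bond orders are Wiberg bond orders in the IAO basis, and energies are given in electronic energy at B3LYP-D3(BJ)/def2-SVP in the gas phase, unless something else is named, and a barrier is counted from the complex of the two partners.

Look at the reactant end, and there at the two contacts across the ring and at the bond that still holds the amino group on C9. 2% into the stretch of the path in which the bonds change, the electronic energy at B3LYP-D3(BJ)/def2-SVP in the gas phase stands at 19.5 kcal/mol above the complex of the two partners; C7-N5 is 2.34 Å long (bond order 0.06), N1-C9 is 2.50 Å long (0.03), N5-C9 is 1.41 Å long (1.09).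

What to watch from here is the amino nitrogen N5, which belongs to both a new bond and an old one. On the sequence of these two, the calculation finds that along the path C7-N5 changes before N5-C9. In figures, C7-N5 is half changed at 37% of the stretch of the path in which the bonds change, whereas N5-C9 is half changed at 59% of that stretch. For the two bonds at C9, along the path N1-C9 and N5-C9 change together. As to the form of the profile, the path has a single stage.

Now the saddle point. On its position, the transition state comes at 46% of the stretch of the path in which the bonds change, and judged by how far the bond changes have come, the transition state is central. Its height on the path comes out as a 56.4 kcal/mol barrier in electronic energy above the complex of the two partners at B3LYP-D3(BJ)/def2-SVP in the gas phase. A single-point energy on the same geometries yields a 56.1 kcal/mol barrier in electronic energy above the complex of the two partners at ωB97M-V/def2-TZVP//B3LYP-D3(BJ)/def2-SVP in the gas phase.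

It remains to look at the product end, where the point of interest is the distance between C9 and the amino nitrogen it once carried, beside the two bonds of the new chain. 99% into the stretch of the path in which the bonds change, the electronic energy at B3LYP-D3(BJ)/def2-SVP in the gas phase stands at 10.4 kcal/mol above the complex of the two partners; C7-N5 is 1.45 Å long (bond order 1.03), N1-C9 is 1.45 Å long (1.02), N5-C9 is 2.25 Å long (0.07).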